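`C[N-:8][N+:3]#[C:6]c1ccc([N+](=O)[O-])cc1.[CH:7]#[CH:4]>>C[n:8]1[n:3][c:6](-c2ccc([N+](=O)[O-])cc2)[cH:7][cH:4]1`

`C[N-:8][N+:3]#[C:6]C(F)(F)F.[CH:7]#[CH:4]>>C[n:8]1[n:3][c:6](C(F)(F)F)[cH:7][cH:4]1`

One class holds both reactions shown: taken from left to right as drawn, either one is a 1,3-dipolar cycloaddition of a nitrile imine to an alkyne.

The 4-nitrophenyl member and the trifluoromethyl member share one left-hand partner, the two-carbon alkyne with its triple bond between C7 and C4. They also share the chain of the other partner: a methyl group on N8, which carries a formal negative charge; N8 bonded to N3, which carries a formal positive charge; and N3 triple-bonded to C6. On the right-hand side of each reaction stands one molecule, with a five-membered ring of N8, N3, C6, C7 and C4. Two bonds are new there, C6-C7 and N8-C4, and they close the ring. None of the bonds drawn on the left-hand side is gone: the triple bonds C6-N3 and C7-C4 have become ring bonds, and N8 and N3 carry no formal charge.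

The one group that is changed sits on C6, an atom whose bonds change, on both sides of each reaction. In the 4-nitrophenyl member it is a benzene ring bound to C6 through one ring carbon, and its nitro group lies further off, on the ring carbon opposite. In the trifluoromethyl member it is a carbon bearing three fluorine atoms, bound directly to C6.

A difference of 1.0 kcal/mol or less is too close to call; above that, the lower reaction energy is the more negative or less positive one; the four reaction energies are electronic energies, computed at B3LYP-D3(BJ)/def2-SVP; structures are not part of the comparison: reactants and products are the gas-phase ones in both media; a reaction energy is, for both members, the difference between the separate, relaxed molecules of the two sides, left-hand side subtracted from right-hand side.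

In the gas phase, -116.0 kcal/mol is computed as the reaction energy of the 4-nitrophenyl member, -119.0 kcal/mol as that of the trifluoromethyl member; the two differ by 3.0 kcal/mol, with the trifluoromethyl member the lower.

Taken in a conductor-like polarizable continuum model of toluene, the reaction energy is -115.1 kcal/mol in the 4-nitrophenyl member's case and -118.5 kcal/mol in the trifluoromethyl member's, so that the trifluoromethyl member lies 3.4 kcal/mol lower.

On paper, the trifluoromethyl member's reaction forwards and the 4-nitrophenyl member's backwards add up to an exchange, whose energy is the trifluoromethyl member's reaction energy less the 4-nitrophenyl member's.

On going from the gas phase to the conductor-like model of toluene the reaction energy of the 4-nitrophenyl member shifts by +0.9 kcal/mol, the one of the trifluoromethyl member by +0.5 kcal/mol; with its sign, the difference is -3.0 kcal/mol before and -3.4 kcal/mol after the change, 0.4 kcal/mol apart.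

The count for this class covers 114 pairs built from 136 reactions: the median shift of a reaction energy is 0.8 kcal/mol in size, the median change of a difference 0.3 kcal/mol; eight in ten differences change by 0.7 kcal/mol or less; for the 87 pairs that can be ranked in the gas phase, the ranking in the conductor-like model of toluene is the same in 83, reversed in none and too close to call in 4; this pair is part of that count.

In the case of one more pair from this class, no correction is applied: the difference in the gas phase is taken over in the conductor-like model of toluene, and eight times out of ten that misses by 0.7 kcal/mol or less; in 83 of the 87 ranked pairs the lower member stays the same; single reaction energies are shifted at least twice as much, 0.8 kcal/mol against 0.3 kcal/mol in the median; agreement between the two settings is counted; the accuracy of the continuum model is a separate matter.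

In this pair the difference changes by 0.4 kcal/mol, within the rule's 0.7 kcal/mol; the ranking is the same both times: the trifluoromethyl member lies lower in the gas phase and in the conductor-like model of toluene.

How often such an estimate holds was counted on some computed cases of the class; for further cases it may hold less often.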